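`CC(C)([N+](=O)[O-])[C:4]#[CH:2].C[S:8][OH:6]>>CC(C)([N+](=O)[O-])/[CH:4]=[CH:2]/[S@@:8](C)=[O:6]`

`CC(C)(c1cccc(Cl)c1)[C:4]#[CH:2].C[S:8][OH:6]>>CC(C)(c1cccc(Cl)c1)/[CH:4]=[CH:2]/[S@:8](C)=[O:6]`

Each of the two reactions drawn here, read from left to right, is a syn addition of a sulfenic acid to an alkyne over five centres, giving the vinyl sulfoxide.

What stays the same in the nitro member and the 3-chlorophenyl member: the partner and the reacting end of the alkyne. The partner is `C[S:8][OH:6]`, a sulfenic acid: a methyl group on S8, S8 bonded to O6, and O6 carrying H6. The alkyne is terminal. C2 is the end carbon and carries its own hydrogen, C4 is the inner carbon, and C4-C2 is drawn as a triple bond. C4 is bonded to a carbon that carries two methyl groups and no hydrogen.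

The five centres are C2, C4, H6, O6 and S8. Two bonds form in both reactions: H6 goes over to C4 to make C4-H6, and S8 bonds to C2 to make C2-S8. One bond breaks, O6-H6. In the drawn products C4-C2 is a double bond, and the sulfur-oxygen link is drawn double as well.

The one change is the fourth substituent on that carbon next to C4. In the nitro member it is a nitro group, bonded through nitrogen. In the 3-chlorophenyl member it is a benzene ring bonded through a ring carbon, with chlorine meta to that bond. The group stands on a neighbour of C4, and that neighbour is itself untouched by the bond changes.

Each product is a vinyl sulfoxide: S8 carries the methyl group, O6 and C2, while C4 carries the former H6 and the substituted carbon, with sulfur and that carbon drawn trans across C4-C2.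

Each structure is the one optimised at B3LYP-D3(BJ)/def2-SVP, whatever the level of its energy; all barriers here are electronic energies in the gas phase; two barriers that lie 1.0 kcal/mol or less apart count as too close to call; the two barriers have the same kind of zero: the separated molecules. At B3LYP-D3(BJ)/def2-SVP, the nitro member has a barrier of 5.4 kcal/mol and the 3-chlorophenyl member one of 8.5 kcal/mol; the nitro member's is the lower by 3.1 kcal/mol. The barriers at ωB97M-V/def2-TZVP are 10.6 kcal/mol for the nitro member and 14.7 kcal/mol for the 3-chlorophenyl member, a gap of 4.1 kcal/mol with the nitro member as the lower. The change from B3LYP-D3(BJ)/def2-SVP to ωB97M-V/def2-TZVP moves the nitro member's barrier by +5.2 kcal/mol and the 3-chlorophenyl member's by +6.2 kcal/mol; with its sign, as the 3-chlorophenyl member's barrier less the nitro member's, the gap reads +3.1 kcal/mol and then +4.1 kcal/mol: a move of 1.0 kcal/mol. Taking the counted pairs of the class together, 212 pairs of 169 reactions, a gap moves by 0.3 kcal/mol in the median where a barrier moves by 6.2 kcal/mol (sizes alone), and by 0.6 kcal/mol or less in eight pairs of ten; counted over the 99 pairs whose gap is called at B3LYP-D3(BJ)/def2-SVP: the same order at ωB97M-V/def2-TZVP in 91, the other order in none, too close to call in 8; this pair is among those counted. Turning to a further pair of the class, the gap at ωB97M-V/def2-TZVP is usually found within 0.6 kcal/mol of the gap at B3LYP-D3(BJ)/def2-SVP; the barriers themselves move at least twice as far: 6.2 kcal/mol in the median against 0.3 kcal/mol; what is counted is what the change of level does to a pair's gap, not the error of either level. For this pair the gap's move is 1.0 kcal/mol: beyond the 0.6 kcal/mol that covers eight cases of ten; the pair's order holds: the nitro member has the lower barrier at B3LYP-D3(BJ)/def2-SVP and at ωB97M-V/def2-TZVP.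

How often such an estimate holds was counted on some computed cases of the class; for further cases it may hold less often.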